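Let us start with the groups on the reacting atoms in this reaction as drawn: `Fc1c(F)c(F)c([C@@H:7]([F:8])[CH2:6][SiH3:4])c(F)c1F>>Fc1c(F)c(F)c([CH:7]=[CH2:6])c(F)c1F.[F:8][SiH3:4]`. What does C7 carry? It bears one hydrogen, the fluorine F8 and a pentafluorophenyl group, a six-membered carbon ring with a fluorine on each of the five ring carbons that are not joined to C7. With four different substituents, counting C6, C7 is a stereocentre, and the drawing gives its configuration. And what about C6? It is a methylene carbon, with two hydrogens, joined to C7 on one side and to the silicon Si4 on the other. Si4 completes a silyl group with its three hydrogens. You can see that F8 and Si4 stand on neighbouring carbons, and no bond joins them in the reactant. No atom in the drawing carries a formal charge.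

The step drawn here, read from left to right, is a four-centre beta-elimination of a 2-substituted ethylsilane.

Which bonds change? The C7-F8 bond breaks and the Si4-C6 bond breaks, while a new Si4-F8 bond forms. The C6-C7 bond rises to a double bond. What do you get? One molecule breaks into two: `[CH2:6]=[CH:7]c1c(F)c(F)c(F)c(F)c1F`, where C7 now bears a single hydrogen beside the ring and C6 is a terminal methylene carbon, and `[F:8][SiH3:4]`, where Si4 bears F8 and its three hydrogens.

Both barriers are electronic energies in the gas phase, counted from the reactant at its lowest located minimum, on geometries from B3LYP-D3(BJ)/def2-SVP. This step's barrier is 32.8 kcal/mol at B3LYP-D3(BJ)/def2-SVP and 32.2 kcal/mol at ωB97M-V/def2-TZVP: it moves by -0.6 kcal/mol. The 114 steps of its class computed alike show +1.3 kcal/mol in the median for that change, eight of ten between -1.9 kcal/mol and +3.1 kcal/mol: this step lies inside that span. A median move of +1.3 kcal/mol is less than the scatter around it: the allowance counts for more than the median; what carries over to a next step computed alike is the barrier at B3LYP-D3(BJ)/def2-SVP plus the class's median, with an allowance of 3.2 kcal/mol, as an estimate of the barrier at ωB97M-V/def2-TZVP: it held in eight of ten or more of these steps. If nothing is added, this step's barrier at B3LYP-D3(BJ)/def2-SVP is 0.6 kcal/mol off the one at ωB97M-V/def2-TZVP; the class's median added gives a sum of 34.1 kcal/mol, 1.9 kcal/mol away: within the allowance; for this one step adding the median widens the miss. This step is one of the 114 steps counted.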